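Start with what the two molecules carry. The diene `Cl/[CH:6]=[CH:4]\[CH:5]=[CH2:2]` has a chlorine on its end carbon C6, while the other end, C2, is a plain methylene carbon; C4 and C5 lie between them. The alkene `N#C/[CH:3]=[CH:7]/Cl` bears the cyano group on C3 and a chlorine on C7. Each partner therefore has two unlike ends.

Which ways can they join? In the ortho pairing C2-C7 forms and C6-C3 forms, and the cyano-bearing carbon becomes the neighbour of the chlorine-bearing C6. In the meta pairing C2-C3 forms and C6-C7 forms, and the two chlorine-bearing carbons become neighbours. In every case C5-C4 rises to a double bond while C2-C5, C4-C6 and C3-C7 drop to single bonds, and the product is a cyclohexene. Each pairing comes as an endo and an exo approach, which gives four paths: endo ortho to `N#C[C@H]1[C@H](Cl)CC=C[C@@H]1Cl`, exo ortho to `N#C[C@H]1[C@@H](Cl)C=CC[C@@H]1Cl`, exo meta to `N#C[C@@H]1CC=C[C@H](Cl)[C@H]1Cl` and endo meta to `N#C[C@H]1CC=C[C@H](Cl)[C@@H]1Cl`.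

What would one expect from the drawings alone? The forecaster reasoned that C2 should be the most reactive end of the diene and that C7 should be the most electrophilic carbon of the alkene. It reasoned that the ortho pairing would therefore be the matched one. The forecaster argued that the meta pairing would push two chlorines toward one forming bond, so that both meta paths should have the greater barriers. The forecaster thought that the chlorine on C6 would get in the way of an endo cyano group, so that exo should lie below endo within each pairing.

To compare the barriers a common convention is needed: the level is ωB97M-V/def2-TZVP//B3LYP-D3(BJ)/def2-SVP in the gas phase and the energies are given in electronic energy, unless something else is named; a barrier is counted from the separated molecules. On the order of the four, the blind forecast that the barriers would rise in the order the exo ortho path, the endo ortho path, the exo meta path and the endo meta path does not hold: in rising order of the barrier in electronic energy above the separated molecules at ωB97M-V/def2-TZVP//B3LYP-D3(BJ)/def2-SVP in the gas phase: the exo meta path, 25.6 kcal/mol, and the endo ortho path, 26.3 kcal/mol, about the same; the exo ortho path, 28.5 kcal/mol, and the endo meta path, 28.7 kcal/mol, about the same.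

How wide is the spread? Across the four paths the calculation finds a range of 3.1 kcal/mol between the lowest and the highest value of the barrier in electronic energy above the separated molecules at ωB97M-V/def2-TZVP//B3LYP-D3(BJ)/def2-SVP in the gas phase in the series. For the two paths that head the row, the barrier in electronic energy above the separated molecules at ωB97M-V/def2-TZVP//B3LYP-D3(BJ)/def2-SVP in the gas phase of the endo ortho path and that of the exo meta path lie 0.7 kcal/mol apart, which counts as about the same. For the exo approach in its two pairings, the barrier in electronic energy above the separated molecules at ωB97M-V/def2-TZVP//B3LYP-D3(BJ)/def2-SVP in the gas phase of the exo ortho path lies 2.9 kcal/mol above that of the exo meta path.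

Do the products tell the paths apart? Here the answer is, in rising order of the reaction energy in electronic energy between the separate, relaxed molecules of the two sides at ωB97M-V/def2-TZVP//B3LYP-D3(BJ)/def2-SVP in the gas phase: the endo meta path, -46.5 kcal/mol, and the exo ortho path, -46.5 kcal/mol, and the endo ortho path, -46.4 kcal/mol, and the exo meta path, -46.1 kcal/mol, about the same.

What do the transition states look like? In each of them the reacting atoms form a ring of six atoms. A word on the measures: charges are IAO charges and bond orders are Wiberg bond orders in the IAO basis, at B3LYP-D3(BJ)/def2-SVP. In position along the path, the transition state is early in all four paths. In the optimised saddle point, the two forming bonds have made 36% of their change in bond order on average at the transition state of the endo ortho path, and the two forming bonds have made 35% of their change in bond order on average at the transition state of the exo meta path.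

How evenly do the two new bonds develop? The four saddle points line up in rising order of the synchronicity at the transition state: the exo ortho path, 0.75; the endo ortho path, 0.88, and the exo meta path, 0.88, about the same; the endo meta path, 1.00. At one end of that row, at the transition state of the exo ortho path, C2-C7 is further along than C6-C3. At the other, at the transition state of the endo meta path, C6-C7 and C2-C3 are about equally far along.

Where does the charge sit on the ends of the alkene? The exo ortho saddle point carries -0.10 e on C7 at the transition state of the exo ortho path and -0.21 e on C3. The endo meta one carries -0.14 e on C7 at the transition state of the endo meta path and -0.19 e on C3.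

What do the geometries' own energies say for the lowest pair? One finds a barrier of 18.5 kcal/mol in electronic energy above the separated molecules at B3LYP-D3(BJ)/def2-SVP in the gas phase on the exo meta path. Beside it stands a barrier of 19.3 kcal/mol in electronic energy above the separated molecules at B3LYP-D3(BJ)/def2-SVP in the gas phase on the endo ortho path.

Which of the four comes out on top? On that question, the exo meta path and the endo ortho path lie too close to name a winner.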